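`CC(C)C[C:4]1=[CH:7][CH2:6][C:5](=[O:2])[C@H:9]1C`

Let us start with what sits around the carbonyl in this five-membered ring ketone. The carbonyl carbon C5 carries O2 and has two ring neighbours: the methylene carbon C6, and C9, which bears a methyl group and one hydrogen. Next to C9 stands C4, which carries an isobutyl group and a double bond to C7, and C7 is joined to C6. We write the step out in full: `CC(C)C[C:4]1=[CH:7][CH2:6][C:5](=[O:2])[C@H:9]1C>>CC(C)C/[C:4]([CH:7]=[CH2:6])=[CH:9]/C.[C-:5]#[O+:2]`.

The step drawn here, read from left to right, is a cheletropic loss of carbon monoxide from a cyclic ketone to a diene.

We can read the changes straight off the drawing. C5 leaves with O2, so C6-C5 and C9-C5 break. C6-C7 rises to a double bond, C4-C9 rises to a double bond and C7-C4 drops to a single bond.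

How hard should that be? The forecaster reasoned that two carbon-carbon single bonds would have to stretch at once. It reasoned that the developing diene and the triple bond of carbon monoxide would repay only part of that cost. The forecaster thought the methyl and isobutyl groups should take a small amount off the barrier of the bare parent ring. For the whole step, the forecaster reasoned that the conjugated diene and the strong triple bond should offset part of the two lost carbon-carbon sigma bonds. It expected the step to be uphill in electronic energy.

Now we turn to the calculation. Unless something else is named, an energy here is an electronic energy at ωB97M-V/def2-TZVP on geometries from B3LYP-D3(BJ)/def2-SVP in the gas phase, and a barrier is counted from the reactant at its lowest located minimum.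

For `CC(C)CC1=CCC(=O)[C@H]1C` the calculation finds a barrier in electronic energy above the reactant at its lowest located minimum at ωB97M-V/def2-TZVP//B3LYP-D3(BJ)/def2-SVP in the gas phase that comes to 60.4 kcal/mol.

The blind forecast of 47.0 kcal/mol for the barrier in electronic energy above the reactant at its lowest located minimum at ωB97M-V/def2-TZVP//B3LYP-D3(BJ)/def2-SVP in the gas phase was 13.4 kcal/mol too low.

Let us walk through the kinds of energy, one term at a time. With the zero-point term we write down a barrier in electronic energy with zero-point energy above the reactant at its lowest located minimum at ωB97M-V/def2-TZVP//B3LYP-D3(BJ)/def2-SVP in the gas phase that comes to 57.6 kcal/mol. The enthalpy of activation is the enthalpy difference between the saddle point and the reactant, which adds the zero-point, thermal and pressure-volume terms to the electronic energy. For this step we have a barrier in enthalpy above the reactant at its lowest located minimum at ωB97M-V/def2-TZVP//B3LYP-D3(BJ)/def2-SVP in the gas phase that comes to 58.1 kcal/mol. Next on the board comes a barrier in free energy (harmonic, 1 atm) above the reactant at its lowest located minimum at ωB97M-V/def2-TZVP//B3LYP-D3(BJ)/def2-SVP in the gas phase that comes to 56.8 kcal/mol. Treating the low modes after Grimme gives a barrier in free energy (low modes after Grimme, 1 atm) above the reactant at its lowest located minimum at ωB97M-V/def2-TZVP//B3LYP-D3(BJ)/def2-SVP in the gas phase that comes to 56.9 kcal/mol. The standard state is the final term on our list, and in the harmonic treatment we find a barrier in free energy (harmonic, 1 M) above the reactant at its lowest located minimum at ωB97M-V/def2-TZVP//B3LYP-D3(BJ)/def2-SVP in the gas phase that comes to 56.8 kcal/mol. With the low modes after Grimme we write a barrier in free energy (low modes after Grimme, 1 M) above the reactant at its lowest located minimum at ωB97M-V/def2-TZVP//B3LYP-D3(BJ)/def2-SVP in the gas phase that comes to 56.9 kcal/mol.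

Where does the step lead? The path ends with a 26.0 kcal/mol reaction energy in electronic energy between the minima at the two ends of the path at ωB97M-V/def2-TZVP//B3LYP-D3(BJ)/def2-SVP in the gas phase. Beside it we write a 30.0 kcal/mol reaction energy in electronic energy between the minima at the two ends of the path at B3LYP-D3(BJ)/def2-SVP in the gas phase. The products give a 26.7 kcal/mol reaction energy in electronic energy between the separate, relaxed molecules of the two sides at ωB97M-V/def2-TZVP//B3LYP-D3(BJ)/def2-SVP in the gas phase. As to the energy of the whole step, the blind forecast of 6.0 kcal/mol for the reaction energy in electronic energy between the separate, relaxed molecules of the two sides at ωB97M-V/def2-TZVP//B3LYP-D3(BJ)/def2-SVP in the gas phase was 20.7 kcal/mol too low.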